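Start with the bond that forms and the bond that breaks in this step: `[Pd+:2]([c:5]1ccc(Oc2ccc(Nc3cnnc(N)c3)cc2)cc1)(<-[P:6](C(C)C)(C(C)C)C(C)C)<-[OH:1][B-:4](O)(O)[c:3]1ccc(F)cc1>>[Pd:2]([c:5]1ccc(Oc2ccc(Nc3cnnc(N)c3)cc2)cc1)(<-[P:6](C(C)C)(C(C)C)C(C)C)([c:3]1ccc(F)cc1)<-[OH:1][B:4](O)O` Pd2-C3 forms and C3-B4 breaks. What happens here is a transmetalation from a bound boronate. Only this step of the coupling was computed, starting from the bound boronate.

Take the drawing atom by atom. Pd2 carries an aryl ring through C5. The para oxygen on that ring leads to a second benzene ring, then through an amine nitrogen to an aminopyridazine, and this long arm rides through the step untouched. P6 belongs to triisopropylphosphine. The remaining contact on Pd2 is O1, a hydroxyl oxygen of the boronate. B4 holds O1, further hydroxyl groups and a para-fluorophenyl ring through C3, and that ring is the group that moves. The start has a positive charge on palladium and a negative charge on boron; the end has neither. O1 stays on both atoms throughout, leaving boric acid attached to the metal in the final drawing.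

The drawing leaves the shape open. Where do the groups sit around palladium as the ring crosses over? Around Pd2, C3 faces P6 and O1 faces C5 at the top of the barrier. The angle P6-Pd2-C3 is 176° at the top of the barrier and 177° in the final form.

How far has each bond travelled along the way? Pd2-C3 goes from 2.35 Å in the starting form to 2.16 Å at the top of the barrier and to 2.04 Å in the final form. C3-B4 is 1.65 Å in the starting form and 2.01 Å at the top of the barrier. The angle Pd2-C3-B4 is 86° in the starting form and 76° at the top of the barrier.

Does O1 keep its hold on the metal? Pd2-O1 is 2.14 Å in the starting form and 2.17 Å at the top of the barrier.

What happens to the phosphine contact? At the top of the barrier Pd2-P6 comes to 2.31 Å; it is 2.25 Å in the starting form and 2.38 Å in the final form.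

What shape does boron take as it gives up the ring? At the top of the barrier the total of the angles between the oxygens at B4 comes to 342°; it is 329° in the starting form and 360° in the final form.

What does the crossing cost? Read each energy as a gas-phase electronic energy and each barrier as the height above the first minimum; a free energy is named as such. Trained on ωB97M-V/def2-TZVPD data, the neural network potential OrbMol v2 supplied geometries and energies; only one starting conformer was followed. The step has a 12.8 kcal/mol barrier in electronic energy and a free energy barrier of 11.8 kcal/mol at 298 K, low modes after Grimme.

Where does the step finish in energy? The two minima lie 0.3 kcal/mol apart in electronic energy, too little to call one the lower. Counted in free energy, end minus start is -1.4 kcal/mol.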